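Here is the step: `C#[C:6][C:1](=[O:7])/[C:3](C)=[CH:4]/N>>C#[C:6][C@H:4](N)[C:3](C)=[C:1]=[O:7]`.

C4-C6 has to form. C1-C6 has to break. Those are the two bonds that come and go. I take stock of the left side. C1 carries O7, C3 and the ethynyl group, which is attached through C6. C3 carries a methyl group and is double-bonded to C4. C4 carries the amino group and one hydrogen.

Now the right side. C6 stands on C4. C4 has four different neighbours: the amino group, a hydrogen, C3 and C6. It is drawn as a stereocentre. C1 has only two neighbours left, C3 and O7. The three atoms C3, C1 and O7 stand in a row joined by double bonds, a ketene unit. C1-C3 rises to a double bond. C3-C4 drops to a single bond. C1-O7 is drawn double on both sides.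

I check what stays put. The methyl group stays on C3. The amino group stays on C4. O7 stays on C1. The ethynyl group keeps its triple bond. No hydrogen moves. Both sides hold the same atoms.

One group travels, then, from C1 to C4. Both of these atoms are joined to C3, which lies between them. At the transition state the ring counts four atoms: C1, C3, C4 and C6. O7 stands outside it.

What is open? Does the path run in one stage or in more? Where does the transition state lie? How high is the climb to it? I take these in turn.

Two things to pin down now. Barriers are counted from the minimum at the reactant end of the path; unless something else is named they are given in electronic energy, in the gas phase, at B3LYP-D3(BJ)/def2-SVP. Also, by bond order is meant the Wiberg bond order in the IAO basis.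

I start with the shape of the path. The path runs in one stage.

Now I go to the transition state. The transition state comes at 48% of the stretch of the path in which the bonds change, and judged by how far the bond changes have come, the transition state is central.

There I watch the two bonds to C6, the one on C4 and the one on C1. 48% into the stretch of the path in which the bonds change, the electronic energy at B3LYP-D3(BJ)/def2-SVP in the gas phase stands at 59.8 kcal/mol above the minimum at the reactant end of the path; C4-C6 is 1.83 Å long (bond order 0.53), C1-C6 is 1.72 Å long (0.62).

The climb comes out as a barrier in electronic energy above the minimum at the reactant end of the path at B3LYP-D3(BJ)/def2-SVP in the gas phase that comes to 59.8 kcal/mol. Beside it stands a barrier in electronic energy above the minimum at the reactant end of the path at ωB97M-V/def2-TZVP//B3LYP-D3(BJ)/def2-SVP in the gas phase that comes to 62.5 kcal/mol.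

Do the two bonds change together or one after the other? I look at each across the whole stretch. For the bond on C4, C4-C6 reaches half of its change at 47% of the stretch of the path in which the bonds change. For the bond on C1, C1-C6 reaches half of its change at 55% of that stretch.

I go on past the saddle and look at the same two bonds once more, along with the energy. 96% into the stretch of the path in which the bonds change, the electronic energy at B3LYP-D3(BJ)/def2-SVP in the gas phase stands at 33.3 kcal/mol above the minimum at the reactant end of the path; C4-C6 is 1.53 Å long (bond order 0.97), C1-C6 is 2.23 Å long (0.08). The point at 96% of that stretch is not the path's end: its energy stands 13.6 kcal/mol above the minimum at the product end of the path. The step has a reaction energy in electronic energy between the minima at the two ends of the path at B3LYP-D3(BJ)/def2-SVP in the gas phase that comes to 19.7 kcal/mol.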